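Notes to self on the cyano shift in `C/N=C(\N)[C@@](C)(O)C#N`. The forecaster could see the two drawn structures, the list of bonds that change, and the level and medium that were asked about. It could see no energy, no length and no bond order from the calculation.

What the drawing says, for my own orientation: `C/[N:8]=[C:7](\N)[C@@:5](C)(O)[C:4]#N>>C[N:8]([C:4]#N)/[C:7](N)=[C:5](\C)O`. The cyano carbon C4 sits on the quaternary carbon C5, which also carries a methyl group and a hydroxyl group. C5 is joined to C7, and C7 carries an amino group and the doubly bonded N8 with its methyl group. In the product `C/[C:5](O)=[C:7](/N)[N:8](C)[C:4]#N` the cyano group stands on N8. So N8-C4 forms and C5-C4 breaks. C5-C7 rises to a double bond. C7-N8 drops to a single bond. The reacting atoms C4, C5, C7 and N8 make a ring of four atoms at the transition state.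

Now the forecast. The forecaster pictured the cyano group leaving with its electron pair. It reasoned that the cation left at C5 would be steadied by the hydroxyl oxygen and, mistakenly, by the push of the amidine nitrogens through C7; in fact an amidine attached through its carbon withdraws electrons. The forecaster concluded that the transition state should look like an ion pair, so the barrier was expected to lie below that of an ordinary alkyl shift of this type. Both partial bonds to C4 were expected to be long. The forecaster thought the carbon end would be the better partner for the migrating carbon, so C5-C4 should stay somewhat shorter than N8-C4. The forecaster assumed nearly symmetric bridging and two ends of comparable stability, so the saddle point should sit in the middle of the path.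

On to the geometry of the saddle point, starting with the new bond. The optimised structure has N8-C4 measuring 1.46 Å at the transition state, on the way to N8-C4 measuring 1.33 Å at the product end of the path. The blind forecast of 2.20 Å for N8-C4 at the transition state came out 0.74 Å too long. The old bond starts with C5-C4 measuring 1.49 Å at the reactant end of the path, and the saddle point shows C5-C4 measuring 1.94 Å at the transition state. For this second distance, the forecast of 2.15 Å for C5-C4 came out 0.21 Å too long. The structure is a proper saddle point with a single imaginary frequency of 374i cm-1, and within that mode C5-C4 makes up 83% of the stretching of the two forming and breaking bonds in the imaginary mode.

Next question: how high is the climb? A convention to fix before any energy: what follows is electronic energy at M06-2X/def2-TZVP on geometries from B3LYP-D3(BJ)/def2-SVP in the gas phase wherever nothing else is named, with each barrier counted from the minimum at the reactant end of the path. With the geometry level itself the calculation finds a 56.7 kcal/mol barrier in electronic energy above the minimum at the reactant end of the path at B3LYP-D3(BJ)/def2-SVP in the gas phase. A second functional returns a 61.4 kcal/mol barrier in electronic energy above the minimum at the reactant end of the path at ωB97M-V/def2-TZVP//B3LYP-D3(BJ)/def2-SVP in the gas phase. The third functional comes out with a 61.6 kcal/mol barrier in electronic energy above the minimum at the reactant end of the path at M06-2X/def2-TZVP//B3LYP-D3(BJ)/def2-SVP in the gas phase. The blind forecast of 28.0 kcal/mol for the barrier in electronic energy above the minimum at the reactant end of the path at M06-2X/def2-TZVP//B3LYP-D3(BJ)/def2-SVP in the gas phase came out 33.6 kcal/mol too low. The two ends of the path are separated by a 12.1 kcal/mol reaction energy in electronic energy between the minima at the two ends of the path at M06-2X/def2-TZVP//B3LYP-D3(BJ)/def2-SVP in the gas phase. At this level the two ends lie further apart in energy than the forecaster assumed.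

Last question: how far along are the bonds at the top? For the bookkeeping, the charges are IAO charges and the bond orders are of Wiberg's kind, in the IAO basis, at B3LYP-D3(BJ)/def2-SVP. The saddle point carries an N8-C4 bond order of 0.89 at the transition state and a C5-C4 bond order of 0.46. Expressed as progress, N8-C4 has covered 74% of the way to its product bond order, while C5-C4 has covered 53% of the way to its product bond order. Over both bonds, the two forming and breaking bonds have made 64% of their change in bond order on average. As to where that puts the saddle point, the blind forecast that the transition state would be central does not hold: the saddle point is late.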